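In `C[C:3](C(N)[C:4](O)=[O:7])([NH2:9])[CH3:8]` two bonds form and two break on the way to `[H]/[N:9]=[C:3](\C)C(N)[C:4](O)([OH:7])[CH3:8]`. C8-C4 forms while C3-C8 breaks: the carbon C8 leaves the amine-bearing carbon C3 and ends on the acid carbon C4. O7-H9 forms while N9-H9 breaks: H9 passes from nitrogen to the oxygen O7. In the drawings C3-N9 rises to a double bond and C4-O7 drops to a single bond. The product therefore carries an imine at C3 and two hydroxyl groups beside C8 on C4. The reacting atoms C8, C4, O7, H9, N9 and C3 form a ring of six atoms at the transition state. Which other reactions change the same bonds, and what do they tell before this case is treated by itself?

The members of the class share this much: C8-C4 and O7-H9 form, C3-C8 and N9-H9 break, and C3-N9 and C4-O7 change their bond order, from one reactant molecule, in the RGD1 data set, computed anew at B3LYP-D3(BJ)/def2-SVP. Nothing else is shared by rule. The numbers of the class are counted over 47 of the reactions of this class from the RGD1 data set that we have computed anew, each with a path of our own that joins its two ends.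

How long are the four changing bonds at such saddle points? The collected transition states show a median N9-H9 length of 1.08 Å at the transition states of the class. At the upper end of the forming bonds stand a 90th-percentile C8-C4 length of 2.19 Å and a 90th-percentile O7-H9 length of 1.73 Å. From these statistics a length can be proposed for each of the four bonds of the present reaction, and the optimised saddle point then supplies the value to set beside it. For the new carbon-carbon bond, the class card's estimate of 1.97 Å for C8-C4 at the transition state, made without this reaction, came out 0.11 Å too short. For the new bond to hydrogen, the class card's estimate of 1.57 Å for O7-H9 at the transition state, made without this reaction, came out 0.09 Å too short. For the carbon-carbon bond that is given up, the class card's estimate of 2.38 Å for C3-C8 at the transition state, made without this reaction, came out 0.06 Å too short. For the bond from nitrogen to hydrogen, the class card's estimate of 1.08 Å for N9-H9 at the transition state, made without this reaction, came out 0.02 Å too long. The optimised structure itself has 2.08 Å for C8-C4 and 1.66 Å for O7-H9 and 2.44 Å for C3-C8 and 1.06 Å for N9-H9 at the transition state.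

How far has each bond come at that point? A convention is needed here: bond orders are Wiberg bond orders in the IAO basis, at B3LYP-D3(BJ)/def2-SVP. Between the two carbon-carbon bonds, at the transition state, C3-C8 is further along than C8-C4. Between the two new bonds, at the transition state, O7-H9 is less advanced than C8-C4. For the transfer of H9, at the transition state, N9-H9 and O7-H9 are about equally far along. As for the place on the path, the saddle point is central.

How high is the barrier, and what can be said of it from the other reactions alone? The convention for the energies comes now: unless something else is named, an energy here is an electronic energy at ωB97M-V/def2-TZVP on geometries from B3LYP-D3(BJ)/def2-SVP in the gas phase, and a barrier is counted from the minimum at the reactant end of the path. The anchor is a median barrier of the class of 69.4 kcal/mol in electronic energy above the minimum at the reactant end of the path. Toward the bottom of the distribution lies a 10th-percentile barrier of the class of 50.7 kcal/mol. For the present reaction, the class card's estimate of 69.3 kcal/mol for the barrier in electronic energy above the minimum at the reactant end of the path at ωB97M-V/def2-TZVP//B3LYP-D3(BJ)/def2-SVP in the gas phase, made without this reaction, came out 4.9 kcal/mol too low. How reliable is such a figure over the whole set? The test of leaving members out yields a mean absolute error of 12.1 kcal/mol for the card's own estimate of the barrier in electronic energy (the median of the other members), each member left out in turn. In the same test, for 13% of the members the left-out estimate lies within two kcal/mol of the calculated barrier. The saddle point of this reaction itself stands at a barrier of 74.2 kcal/mol in electronic energy above the minimum at the reactant end of the path at ωB97M-V/def2-TZVP//B3LYP-D3(BJ)/def2-SVP in the gas phase. Between reactant and product the calculation finds a reaction energy of 15.4 kcal/mol in electronic energy between the minima at the two ends of the path at ωB97M-V/def2-TZVP//B3LYP-D3(BJ)/def2-SVP in the gas phase.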